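Which bonds have to be made and which broken in `O=c1o[cH:2][cH:6][cH:3][c:7]1C(F)(F)F.CS[C:1]#[C:8]C>>CS[C:1]1=[C:8](C)[C@:7]2(C(F)(F)F)C(=O)O[C@H:2]1[CH:6]=[CH:3]2`?

As drawn, from left to right, this step is a Diels-Alder reaction of a 2-pyrone with an alkyne.

Two new bonds form, C7-C8 and C2-C1. Every bond already present stays in place between its two atoms, and four of them change order.

Take the pyrone. Its six-membered ring runs from the carbonyl carbon through the ring oxygen to C2, then on through C6, C3 and C7, and closes back on the carbonyl carbon. C2 is the ring carbon bonded to that oxygen. C2, C6 and C3 each carry a hydrogen, and C7, the neighbour of the carbonyl carbon, carries the trifluoromethyl group. Drawn with alternating double bonds, the ring has C6-C2 and C7-C3 as its carbon-carbon double bonds, and C3-C6 is the single bond between them.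

Now the alkyne. Its triple bond joins C1 and C8. C1 carries a sulfur atom with a methyl group on it, and C8 carries a methyl group.

C7 bonds to C8, the methyl-bearing alkyne carbon, and C2 bonds to C1, the sulfur-bearing one. C7-C3 and C6-C2 each drop to a single bond, and C3-C6 rises to a double bond. C8-C1 goes from a triple bond to a double bond. The carbonyl group, the ring oxygen, the sulfur and both methyl groups keep their places.

The product `CS[C:1]1=[C:8](C)[C@@:7]2(C(F)(F)F)[CH:3]=[CH:6][C@@H:2]1OC2=O` has a new six-membered carbon ring made of C1, C8, C7, C3, C6 and C2, and the carbonyl carbon and ring oxygen now form a two-atom bridge from C7 to C2.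

In this class two molecules meet at the saddle point; level, geometries and harmonic frequencies: B3LYP-D3(BJ)/def2-SVP; ideal gases, 298.15 K, 1 atm each; barriers count from the separated molecules.

From electronic to Gibbs free energy a barrier adds three changes: zero-point energy, thermal enthalpy, and entropy times minus the temperature.

The barrier goes from 17.1 kcal/mol in electronic energy to 32.2 kcal/mol in free energy: by +15.1 kcal/mol.

By itself the entropy term is +14.8 kcal/mol: two molecules that moved freely are one unit at the saddle point, and that motion is now vibration.

157 reactions of the class are counted: their median correction is +13.5 kcal/mol, and four of five run from +12.4 kcal/mol to +14.8 kcal/mol; here it lies over that range.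

Adding 13.5 kcal/mol to the electronic barrier of each of these reactions gave the one in free energy to within 1.3 kcal/mol in at least four cases in five: the margin to keep.

For this reaction the sum is 30.6 kcal/mol, the computed barrier 32.2 kcal/mol: a gap of 1.6 kcal/mol, outside the margin.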